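`C[C:1]#[N+:6][S-:4].COC(=O)O[CH:3]=[C:2](C)C>>COC(=O)O[C@@H:3]1[S:4][N:6]=[C:1](C)[C:2]1(C)C`

`C[C:1]#[N+:6][S-:4].C[C:2](C)=[CH:3]C=O>>C[C:1]1=[N:6][S:4][C@H:3](C=O)[C:2]1(C)C`

Taken from left to right as drawn, the one reaction is a 1,3-dipolar cycloaddition of a nitrile sulfide to an alkene and so is the other.

Both reactions start from the same nitrile sulfide: C1 carries a methyl group and is triple-bonded to N6, which bears the formal positive charge, and N6 is bonded to S4, which bears the formal negative charge. Its partner on the left-hand side is in each case an alkene with a C2-C3 double bond; C2 carries two methyl groups, C3 one hydrogen and the varied group. The right-hand side of each reaction is a single neutral five-membered ring, running C1, C2, C3, S4, N6 and back to C1. Two bonds are new on the right-hand side, C1-C2 and S4-C3, and no bond is gone outright. C2-C3 drops to a single bond, and C1-N6, triple on the left-hand side, is double on the right-hand side. The one group that is changed stands directly on C3, an atom whose bonds change, on both sides of each reaction. In the methoxycarbonyloxy member it is joined to C3 through an oxygen atom, in the formyl member through its carbonyl carbon. On the right-hand side, this C3 is the ring atom bonded to S4.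

Gas phase and electronic energy are common to the four reaction energies; two reaction energies within 1.0 kcal/mol of each other are too close to call; otherwise the more negative one is named as the lower; the four numbers rest on the structures optimised at B3LYP-D3(BJ)/def2-SVP; a reaction energy is, for both members, the difference between the separate, relaxed molecules of the two sides, left-hand side subtracted from right-hand side.

At B3LYP/def2-SVP the methoxycarbonyloxy member shows a reaction energy of -30.4 kcal/mol, the formyl member one of -25.8 kcal/mol, so that the methoxycarbonyloxy member lies 4.6 kcal/mol lower.

At B3LYP-D3(BJ)/def2-SVP, -41.2 kcal/mol is computed as the reaction energy of the methoxycarbonyloxy member, -36.3 kcal/mol as that of the formyl member; the two differ by 4.9 kcal/mol, with the methoxycarbonyloxy member the lower.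

The difference, the formyl member's reaction energy less the methoxycarbonyloxy member's, is itself a reaction energy: that of a formal exchange, the formyl member's reaction run forwards and the methoxycarbonyloxy member's run backwards.

Between B3LYP/def2-SVP and B3LYP-D3(BJ)/def2-SVP the shifts in reaction energy are -10.8 kcal/mol for the methoxycarbonyloxy member, -10.5 kcal/mol for the formyl member; the difference between the two changes by 0.3 kcal/mol, from +4.6 kcal/mol to +4.9 kcal/mol.

Within the class (1,131 counted pairs from 621 reactions), a reaction energy shifts by 10.1 kcal/mol in the median, a difference by 0.9 kcal/mol (sizes only); eight in ten differences change by 1.9 kcal/mol at most; 879 pairs can be ranked at B3LYP/def2-SVP, and at B3LYP-D3(BJ)/def2-SVP the ranking is unchanged in 792, reversed in 6 and lost, as too close, in 81; this pair is part of that count.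

If the pair is a new one of this class, take the difference at B3LYP-D3(BJ)/def2-SVP to be its value at B3LYP/def2-SVP: within 1.9 kcal/mol of that value eight times out of ten; of the 879 ranked pairs the ranking survives in 792; the 0.9 kcal/mol of a difference compares with 10.1 kcal/mol for a reaction energy on its own: at least double; what is measured is the change of level, not the error of either level.

Carried over unchanged, this pair's difference would be off by 0.3 kcal/mol, within the 1.9 kcal/mol allowed; the methoxycarbonyloxy member stays the lower member, at B3LYP/def2-SVP and at B3LYP-D3(BJ)/def2-SVP.

How often such an estimate holds was counted on some computed cases of the class; for further cases it may hold less often.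

With the geometries unchanged, a better level, ωB97M-V/def2-TZVP, gives reaction energies of -50.2 kcal/mol for the methoxycarbonyloxy member and -46.4 kcal/mol for the formyl member.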